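`N#CC[N:7]=[N+:6]=[N-:1].COc1cccc([C:3]#[C:4]C)c1`

I need two new bonds, N7-C3 and N1-C4, and I read them off `N#CC[N:7]=[N+:6]=[N-:1].COc1cccc([C:3]#[C:4]C)c1>>COc1cccc(-[c:3]2[n:7](CC#N)[n:6][n:1][c:4]2C)c1`. As drawn, no bond breaks. As drawn, from left to right, this step is a 1,3-dipolar cycloaddition of an azide to an alkyne. Now the partners, one at a time. In `N#CC[N:7]=[N+:6]=[N-:1]` three nitrogens stand in a chain. N7 carries the methylene group, and that methylene carries the cyano group. N6 is the middle nitrogen. N1 is the terminal one, with nothing else on it. In `COc1cccc([C:3]#[C:4]C)c1` the triple bond is C3-C4. C3 carries the benzene ring with the methoxy group, and C4 carries the methyl group. The methoxy group stands meta to the alkyne on that ring. Now I pair the ends. N7 bonds to C3, the carbon with the ring. N1 bonds to C4, the carbon with the methyl group. I check this against `COc1cccc(-[c:3]2[n:7](CC#N)[n:6][n:1][c:4]2C)c1`. The new ring there holds five atoms: C3, N7, N6, N1 and C4. The cyanomethyl group stays on N7. The methyl group stays on C4. N7-N6 and N6-N1 stand in that ring as drawn, and C3-C4 stands in it too. That is the drawing done. I want numbers next, so I fix my terms. Energies first: here the level is B3LYP-D3(BJ)/def2-SVP in the gas phase, energies are told in electronic energy and a barrier is measured from the complex of the two partners, save where something else is named. For bonds, the charges are IAO charges and the bond orders are of Wiberg's kind, in the IAO basis.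

I start on the path at N7 and C3, and at N1 and C4. The point at 2% of the stretch of the path in which the bonds change has an electronic energy at B3LYP-D3(BJ)/def2-SVP in the gas phase of 15.3 kcal/mol above the complex of the two partners, with 2.50 Å for N7-C3 (bond order 0.06), 2.48 Å for N1-C4 (0.08). Where does the transition state lie? 27% of the stretch of the path in which the bonds change lies before the transition state. How far have the two forming bonds come there? The two forming bonds have made 21% of their change in bond order at the transition state, on average: by that measure (under 40% early, over 60% late) it is early; where it lies on the way, in per cent of the stretch, is another measure. How high is that saddle point? I write down a barrier that comes to 21.3 kcal/mol in electronic energy above the complex of the two partners at B3LYP-D3(BJ)/def2-SVP in the gas phase. Beside it I set a barrier that comes to 25.2 kcal/mol in electronic energy above the complex of the two partners at ωB97M-V/def2-TZVP//B3LYP-D3(BJ)/def2-SVP in the gas phase. The path runs in one stage.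

I go on along the path and look again at N7 and C3, and at N1 and C4. The point at 74% of the stretch of the path in which the bonds change has an electronic energy at B3LYP-D3(BJ)/def2-SVP in the gas phase of 15.2 kcal/mol below the complex of the two partners, with 1.79 Å for N7-C3 (bond order 0.80), 1.54 Å for N1-C4 (1.02). The point at 74% of that stretch is not the path's end: its energy stands 48.4 kcal/mol above the minimum at the product end of the path. The step has a reaction energy of -63.6 kcal/mol in electronic energy between the minima at the two ends of the path at B3LYP-D3(BJ)/def2-SVP in the gas phase.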